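`C[NH:5]C.C/[N:9]=[NH+:8]/[NH-:7]>>C[NH:9][NH:8][NH:7][N:5](C)C`

As drawn, dimethylamine meets a three-nitrogen chain that bears a methyl group at one end, a positive formal charge in the middle and a negative one at the other end. Two bonds form, N5-N7 and N9-H5, and one bond breaks, N5-H5. The product is a chain of four nitrogen atoms joined by single bonds.

For the amine and the three-nitrogen chain, where the path begins, the two partners lie side by side in one complex.

Atom by atom, the IAO charge, at B3LYP-D3(BJ)/def2-SVP, in e at the reactant end of the path, then at the transition state, then at the product end: N7 -0.44, -0.31, -0.22; N5 -0.39, -0.34, -0.18; H5 0.24, 0.23, 0.22; N9 -0.34, -0.34, -0.32; N8 0.17, 0.01, -0.21.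

N8 is the middle nitrogen of the three-nitrogen chain, drawn with the positive formal charge and one hydrogen, between N7 and N9. In the calculation, the largest shift toward negative charge among the named atoms on the way to the transition state is N8's: 0.16 e.

N7 is the terminal nitrogen of that chain, drawn with the negative formal charge, and it is the atom to which the amine nitrogen becomes attached. By the computed charges, among the named atoms N7 has become more positive by 0.13 e on the way to the transition state, more than any other.

Between the amine and the three-nitrogen chain as whole molecules, neither partner's net charge reaches 0.05 e at the transition state.

Once more in the order reactant end of the path, transition state, product end, the bonds that change have these Wiberg orders (IAO basis, at B3LYP-D3(BJ)/def2-SVP): N5-N7 0.04, 0.37, 0.99; N9-H5 0.05, 0.52, 0.91; N5-H5 0.86, 0.40, 0.01; N7-N8 1.52, 1.42, 1.04; N8-N9 1.39, 1.09, 1.00.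

The reacting atoms form a ring of five atoms at the transition state, in which H5 passes from the amine nitrogen to the methyl-bearing nitrogen of the chain.

A synchronicity of 1 would mean that the bonds that form or break (N5-N7, N9-H5 and N5-H5) have all gone through the same share of their change in bond order at the transition state; it is 0.86, and the bonds that only change their order are not counted in it.

Reactant end of the path, transition state, product end: in that order, the sum of the Wiberg orders of the changing bonds that end at one atom: N8 (N7-N8 and N8-N9): 2.91, 2.51, 2.04, the transition state's neither the lowest nor the highest of the three by as much as 0.10; N7 (N5-N7 and N7-N8): 1.56, 1.79, 2.03, the transition state's neither the lowest nor the highest of the three by as much as 0.10.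

For the addition of the N5-H5 bond across the ends of the three-nitrogen chain the calculation gives a barrier in electronic energy above the separated molecules at ωB97M-V/def2-TZVP//B3LYP-D3(BJ)/def2-SVP in the gas phase that comes to 40.8 kcal/mol.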